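`CC(=O)OCC[S:7]C.C#C[CH2:3][Br:5]`

Sulfur S7 of `CSCCOC(C)=O` carries a methyl group and a two-carbon chain that ends at the oxygen of an ester group. Carbon C3 of `C#C[CH2:3][Br:5]` is a methylene carbon that bears Br5 and stands next to a carbon-carbon triple bond.

The whole step is drawn as `CC(=O)OCC[S:7]C.C#C[CH2:3][Br:5]>>C#C[CH2:3][S@+:7](C)CCOC(C)=O.[Br-:5]`.

The step drawn here, read from left to right, is a bimolecular alkylation of a sulfide by an alkyl halide to a sulfonium salt.

In the same step, S7-C3 forms and C3-Br5 breaks. In the drawn product, S7 carries three carbon groups and a formal positive charge, and Br5 stands alone as bromide.

How high is the barrier of this step, and does one saddle point give one number? The first question needs a convention. Energies are given in electronic energy at ωB97M-V/def2-TZVP//B3LYP-D3(BJ)/ma-def2-SVP (with p functions on hydrogen) in a conductor-like polarizable continuum model of acetonitrile, unless something else is named, and a barrier is counted from the separated molecules; the geometries were optimised in that medium too. The calculation finds a 15.2 kcal/mol barrier in electronic energy above the separated molecules at ωB97M-V/def2-TZVP//B3LYP-D3(BJ)/ma-def2-SVP (with p functions on hydrogen) in a conductor-like polarizable continuum model of acetonitrile.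

What becomes of this number when the kind of energy changes? With the zero-point energy included, the same saddle point has a 15.5 kcal/mol barrier in electronic energy with zero-point energy above the separated molecules at ωB97M-V/def2-TZVP//B3LYP-D3(BJ)/ma-def2-SVP (with p functions on hydrogen) in a conductor-like polarizable continuum model of acetonitrile. The next kind brings a 15.6 kcal/mol barrier in enthalpy above the separated molecules at ωB97M-V/def2-TZVP//B3LYP-D3(BJ)/ma-def2-SVP (with p functions on hydrogen) in a conductor-like polarizable continuum model of acetonitrile. The free energy then gives a 28.1 kcal/mol barrier in free energy (harmonic, 1 atm) above the separated molecules at ωB97M-V/def2-TZVP//B3LYP-D3(BJ)/ma-def2-SVP (with p functions on hydrogen) in a conductor-like polarizable continuum model of acetonitrile.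

Does the treatment of the low modes change that figure? Here the step has a 28.7 kcal/mol barrier in free energy (low modes after Grimme, 1 atm) above the separated molecules at ωB97M-V/def2-TZVP//B3LYP-D3(BJ)/ma-def2-SVP (with p functions on hydrogen) in a conductor-like polarizable continuum model of acetonitrile.

What about the standard state? The standard state of a free energy for a dissolved species names the concentration or pressure at which each species is counted. The harmonic treatment now gives a 26.3 kcal/mol barrier in free energy (harmonic, 1 M) above the separated molecules at ωB97M-V/def2-TZVP//B3LYP-D3(BJ)/ma-def2-SVP (with p functions on hydrogen) in a conductor-like polarizable continuum model of acetonitrile. The low-mode treatment gives a 26.8 kcal/mol barrier in free energy (low modes after Grimme, 1 M) above the separated molecules at ωB97M-V/def2-TZVP//B3LYP-D3(BJ)/ma-def2-SVP (with p functions on hydrogen) in a conductor-like polarizable continuum model of acetonitrile.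

What remains is the level of theory, with the structures held fixed. How do the levels compare for the electronic barrier? On the geometries optimised at B3LYP-D3(BJ)/ma-def2-SVP (with p functions on hydrogen), the saddle point's and those of the minima on both sides, the barrier in electronic energy above the separated molecules in a conductor-like polarizable continuum model of acetonitrile comes to 6.1 kcal/mol at B3LYP-D3(BJ)/ma-def2-SVP (with p functions on hydrogen), 14.5 kcal/mol at M06-2X/def2-TZVP, 15.5 kcal/mol at ωB97X-D/def2-TZVP and 15.2 kcal/mol at ωB97M-V/def2-TZVP.

Where does the step lead?

The step has a -8.7 kcal/mol reaction energy in electronic energy between the minima at the two ends of the path at ωB97M-V/def2-TZVP//B3LYP-D3(BJ)/ma-def2-SVP (with p functions on hydrogen) in a conductor-like polarizable continuum model of acetonitrile.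

The step shows a -8.2 kcal/mol reaction energy in electronic energy between the minima at the two ends of the path at B3LYP-D3(BJ)/ma-def2-SVP (with p functions on hydrogen) in a conductor-like polarizable continuum model of acetonitrile.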